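The bonds to be broken and made can be read from the drawing: `C[C:2]1(C)[N:8]=[N:3][C:6](c2ccoc2)(c2ccoc2)[S:7]1>>C[C:2](C)=[S+:7][C-:6](c1ccoc1)c1ccoc1.[N:8]#[N:3]`. As drawn, from left to right, this step is a loss of dinitrogen from a 2,5-dihydro-1,3,4-thiadiazole to a reactive thiocarbonyl ylide, which goes on to a thiirane in the Barton-Kellogg olefination.

C2-N8 breaks and N3-C6 breaks, and those are the two bonds that are gone on the right. No bond forms between atoms that were unbonded on the left. The rest of the change lies in two bonds already present: C2-S7 rises to a double bond and N8-N3 rises to a triple bond.

The left side is one neutral molecule, `C[C:2]1(C)[N:8]=[N:3][C:6](c2ccoc2)(c2ccoc2)[S:7]1`, a five-membered ring of two carbons, two nitrogens and one sulfur, with no formal charge on any atom. C2 carries two methyl groups. C6 carries two furan rings, each attached through a ring carbon that is not bonded to the ring oxygen. Neither of these two carbons bears a hydrogen.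

The right side holds two separate molecules. One is dinitrogen, `[N:8]#[N:3]`, made of N8 and N3 alone. The other is the ylide, `C[C:2](C)=[S+:7][C-:6](c1ccoc1)c1ccoc1`, an open chain with the five-membered ring gone. Its formal plus charge stands on S7 and its formal minus charge on C6, and the molecule as a whole is neutral. C6 is drawn with three bonds, and the two furan rings remain attached to it.

In this class one molecule becomes two; everything here is at B3LYP-D3(BJ)/def2-SVP in the gas phase, the geometries and harmonic frequencies too; a reaction energy here is the product side's energy less the reactant side's, taken between the separate, relaxed molecules of the two sides; free energies are for ideal gases at 298.15 K, each species at 1 atm. The electronic reaction energy of this step, 3.5 kcal/mol, becomes -10.5 kcal/mol in free energy: the correction amounts to -14.0 kcal/mol. The entropy term alone comes to -11.2 kcal/mol: two molecules move and turn freely where one did, and what was vibration is now free motion; the remaining -2.8 kcal/mol of the correction comes from zero-point energy and thermal enthalpy. Across all classes, over 8,144 computed steps in which one molecule becomes two (none larger than 24 non-hydrogen atoms), the corrections centre on a median of -15.1 kcal/mol, with four in five between -17.1 kcal/mol and -13.3 kcal/mol; a step of an unknown class can go by this: take 15.1 kcal/mol off its electronic reaction energy, give or take 2.0 kcal/mol. The margin is too narrow for some kinds of splitting, though, which take off about 18 kcal/mol. Narrowed to this class (31 counted steps) the median correction is -15.2 kcal/mol and four in five fall between -16.4 kcal/mol and -14.6 kcal/mol; the step told here stands over that range. The class's rule gives a further step's reaction energy in free energy as its electronic reaction energy less 15.2 kcal/mol, give or take 1.2 kcal/mol, as far as that range reaches from the median; the margins told here describe the correction's spread, not the reaction energy's accuracy. This step by the coarser rule: -11.6 kcal/mol, against -10.5 kcal/mol from the calculation, a gap of 1.1 kcal/mol, inside that rule's margin of 2.0 kcal/mol. Worked with the class's median, 3.5 kcal/mol less 15.2 kcal/mol comes to -11.7 kcal/mol, 1.2 kcal/mol from the computed -10.5 kcal/mol, inside the class's margin of 1.2 kcal/mol; here the coarser rule comes nearer; since the class's margin is the longer side of the class's range, a step beyond the end nearer the median can still lie inside that margin.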